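`COC(=O)c1ccc(-[c:9]2[n:8][s:3][c:1](=O)[o:2]2)o1`

The heterocycle of the reactant is a five-membered ring. Going round it, C9 is joined to N8, N8 to S3, S3 to C1, C1 to O2 and O2 back to C9. C9 carries a furan ring, whose other carbon next to the furan oxygen bears an ester group. C1 carries an exocyclic carbonyl oxygen and stands between S3 and O2. The step as drawn is `COC(=O)c1ccc(-[c:9]2[n:8][s:3][c:1](=O)[o:2]2)o1>>COC(=O)c1ccc([C:9]#[N+:8][S-:3])o1.O=[C:1]=[O:2]`. As drawn, from left to right, this step is a loss of carbon dioxide from a 1,3,4-oxathiazol-2-one to a nitrile sulfide. C9-O2 and S3-C1 break, carbon dioxide leaves with C1 and O2, and C9-N8 is drawn as a triple bond in the product, with S3 at the end of the chain.

The forecaster reasoned that an open chain would lie above both ends, so one transition state and one continuous stage should link them. The forecaster expected S3-C1 to lengthen ahead of C9-O2, since this sulfur-carbon bond should be the weakest link in the ring. It reasoned that the large sulfur could hold developing negative charge, and it thought C9-O2 shorter and stronger. The forecaster judged that the furan ester would do little to lower the barrier, since the change in bonding should be concentrated in the heterocycle. The forecaster reasoned that the high energy of the nitrile sulfide would put the transition state past the midpoint. It thought that the loss of ring stabilization would keep the transition state from lying very late, and it concluded that the transition state would be central.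

Energies are given in electronic energy at B3LYP-D3(BJ)/def2-SVP in the gas phase, unless something else is named, and a barrier is counted from the minimum at the reactant end of the path. Throughout, the charges are IAO charges and the bond orders are of Wiberg's kind, in the IAO basis. Attention goes to C9-O2 and S3-C1 across the ring: at 1% of the stretch of the path in which the bonds change the electronic energy at B3LYP-D3(BJ)/def2-SVP in the gas phase is 5.6 kcal/mol above the minimum at the reactant end of the path, with C9-O2 at 1.43 Å (bond order 0.97), S3-C1 at 1.86 Å (0.97).

Where does the transition state lie? The transition state comes at 51% of the stretch of the path in which the bonds change. For the height of this saddle point the calculation yields a 44.1 kcal/mol barrier in electronic energy above the minimum at the reactant end of the path at ωB97M-V/def2-TZVP//B3LYP-D3(BJ)/def2-SVP in the gas phase. The path's own profile has a 35.4 kcal/mol barrier in electronic energy above the minimum at the reactant end of the path at B3LYP-D3(BJ)/def2-SVP in the gas phase. The blind forecast of 33.0 kcal/mol for the barrier in electronic energy above the minimum at the reactant end of the path at B3LYP-D3(BJ)/def2-SVP in the gas phase was 2.4 kcal/mol too low. On the place of the saddle point in bond order, the blind forecast that the transition state would be central does not hold: the two breaking bonds have made 62% of their change in bond order at the transition state, on average: by that measure (under 40% early, over 60% late) it is late; where it lies on the way, in per cent of the stretch, is another measure.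

Do C9-O2 and S3-C1 change together or one after the other? The blind forecast that S3-C1 would change before C9-O2 along the path is one that the numbers lean against: they put C9-O2 ahead, though not by enough on every measure for a firm call. C9-O2 reaches half of its change at 35% of the stretch of the path in which the bonds change, and S3-C1 reaches half of its change at 49% of that stretch.

On the other side of the saddle point, C9-O2 and S3-C1 are again the bonds to look at: at 73% of the stretch of the path in which the bonds change the electronic energy at B3LYP-D3(BJ)/def2-SVP in the gas phase is 29.9 kcal/mol above the minimum at the reactant end of the path, with C9-O2 at 2.24 Å (bond order 0.09), S3-C1 at 2.45 Å (0.26). At 73% of that stretch the path is not yet at its end: the energy there lies 22.5 kcal/mol above the minimum at the product end of the path. The calculation gives a reaction energy of 7.4 kcal/mol in electronic energy between the minima at the two ends of the path at B3LYP-D3(BJ)/def2-SVP in the gas phase. The blind forecast that the path would run in one stage holds: the path has a single stage. B3LYP-D3(BJ)/def2-SVP puts this step's reaction energy too low: on the same geometries ωB97M-V/def2-TZVP gives +17.9 kcal/mol.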